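Notes for later: one saddle point, several numbers for its barrier, and which is which.

Start with the drawing: `C/[CH:3]=[CH:2]/[CH:4]=[CH2:9].Fc1cccc([CH:1]=[O:7])c1>>C[C@H:3]1[CH:2]=[CH:4][CH2:9][O:7][C@@H:1]1c1cccc(F)c1`. On the diene chain, C3 carries the methyl group and C9 is a bare methylene end, with C2 and C4 between them. C1 is the aldehyde carbon, doubly bonded to O7, and it carries the aryl ring with fluorine meta to it. As drawn, from left to right, this step is a hetero-Diels-Alder reaction of a diene with a heterodienophile. Two bonds form, C3-C1 and C9-O7. C1-O7 drops to a single bond, C3-C2 and C4-C9 drop to single bonds, and C2-C4 rises to a double bond. The product has a six-membered ring holding one oxygen.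

What could be guessed from that alone? The forecaster reasoned that no catalyst was there to help. It reasoned that the carbonyl was a weak partner for a hydrocarbon diene because the orbital gap was large and the carbonyl pi bond strong. It expected the meta fluorine to make C1 somewhat more electrophilic and to lower the barrier slightly. For the reaction energy the forecaster argued that two pi bonds were traded for two sigma bonds. It expected a smaller driving force than in an all-carbon case because the carbonyl pi bond was strong.

Now the energies. The level is ωB97M-V/def2-TZVP//B3LYP-D3(BJ)/def2-SVP in the gas phase, the energies are given in electronic energy and a barrier is counted from the separated molecules, unless something else is named. The path computed for this step runs through the exo saddle point, though the endo one is lower in energy. How high is the saddle point? The calculation gives a barrier that comes to 27.6 kcal/mol in electronic energy above the separated molecules at ωB97M-V/def2-TZVP//B3LYP-D3(BJ)/def2-SVP in the gas phase. The blind forecast of 30.0 kcal/mol for the barrier in electronic energy above the separated molecules at ωB97M-V/def2-TZVP//B3LYP-D3(BJ)/def2-SVP in the gas phase proved 2.4 kcal/mol too high.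

Same saddle point, second starting point: the computed path has a barrier that comes to 29.7 kcal/mol in electronic energy above the complex of the two partners at ωB97M-V/def2-TZVP//B3LYP-D3(BJ)/def2-SVP in the gas phase. At the geometry's own level, counted from the complex of the two partners the barrier in electronic energy at B3LYP-D3(BJ)/def2-SVP in the gas phase is 3.4 kcal/mol higher than counted from the separated molecules. The depth of the complex is no sharp number here: in a double-zeta basis close partners borrow each other's basis functions, and that lowers both the complex and the transition state by a few kcal/mol against the separated molecules.

On to the method. One set of structures, the saddle point and the minima on both sides as optimised at B3LYP-D3(BJ)/def2-SVP, gives a barrier in electronic energy above the separated molecules in the gas phase of 22.1 kcal/mol at B3LYP-D3(BJ)/def2-SVP, 25.6 kcal/mol at B3LYP-D3(BJ)/def2-TZVP, 26.9 kcal/mol at M06-2X/def2-TZVP, 22.5 kcal/mol at PBE0-D3(BJ)/def2-TZVP and 27.6 kcal/mol at ωB97M-V/def2-TZVP.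

Next, the shifts, one at a time. With B3LYP-D3(BJ)/def2-SVP as the reference, B3LYP-D3(BJ)/def2-TZVP//B3LYP-D3(BJ)/def2-SVP gives a barrier, counted from the separated molecules, that is 3.5 kcal/mol higher, in electronic energy in the gas phase. Second in line, with B3LYP-D3(BJ)/def2-SVP as the reference, M06-2X/def2-TZVP//B3LYP-D3(BJ)/def2-SVP gives a barrier, counted from the separated molecules, that is 4.8 kcal/mol higher, in electronic energy in the gas phase. The third entry: with B3LYP-D3(BJ)/def2-SVP as the reference, PBE0-D3(BJ)/def2-TZVP//B3LYP-D3(BJ)/def2-SVP moves the barrier, counted from the separated molecules, by no more than 0.4 kcal/mol, in electronic energy in the gas phase: the two values count as about the same.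

Solvents come at the end of the list, acetonitrile and then toluene. At B3LYP-D3(BJ)/def2-SVP, in electronic energy, a conductor-like polarizable continuum model of acetonitrile in place of the gas phase raises the barrier, counted from the separated molecules, by 1.2 kcal/mol, and at B3LYP-D3(BJ)/def2-SVP, in electronic energy, the SMD (solvation model based on density) continuum model of acetonitrile in place of the gas phase raises the barrier, counted from the separated molecules, by 1.2 kcal/mol. For toluene, at B3LYP-D3(BJ)/def2-SVP, in electronic energy, a conductor-like polarizable continuum model of toluene in place of the gas phase moves the barrier, counted from the separated molecules, by 0.7 kcal/mol: the two values count as about the same, while at B3LYP-D3(BJ)/def2-SVP, in electronic energy, the SMD (solvation model based on density) continuum model of toluene in place of the gas phase raises the barrier, counted from the separated molecules, by 1.3 kcal/mol.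

Where does the step lead? The two sides differ by a -23.5 kcal/mol reaction energy in electronic energy between the separate, relaxed molecules of the two sides at ωB97M-V/def2-TZVP//B3LYP-D3(BJ)/def2-SVP in the gas phase. The blind forecast of -16.0 kcal/mol for the reaction energy in electronic energy between the separate, relaxed molecules of the two sides at ωB97M-V/def2-TZVP//B3LYP-D3(BJ)/def2-SVP in the gas phase proved 7.5 kcal/mol too high. The path itself has a -21.2 kcal/mol reaction energy in electronic energy between the minima at the two ends of the path at ωB97M-V/def2-TZVP//B3LYP-D3(BJ)/def2-SVP in the gas phase. The geometry's own level has a -17.1 kcal/mol reaction energy in electronic energy between the minima at the two ends of the path at B3LYP-D3(BJ)/def2-SVP in the gas phase.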